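Read this drawing for the bonds that have to be made and broken, by their atom labels: `N[CH2:6][CH2:3][OH:5].CC(O)[C:10](=[O:9])[NH2:8]>>[O:5]=[CH2:3].CC(O)[C:10]([OH:9])([NH2:8])[CH2:6]N`. The bonds that change in this step: a carbon-carbon bond forms, a hydrogen-oxygen bond forms, a carbon-carbon bond breaks, a hydrogen-oxygen bond breaks, a carbon-oxygen single bond becomes a double bond and a carbon-oxygen double bond becomes a single bond; the members of its class, steps that start from two molecules, drawn from a public data set and recomputed here, share this pattern. Membership goes by the changing bonds and by which of them share an atom, not by what else the molecules bear; the largest member has 10 non-hydrogen atoms.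

C10-C6 and O9-H5 have to be made, and C3-C6 and O5-H5 have to be broken. One molecule is ethanolamine, `N[CH2:6][CH2:3][OH:5]`, a chain of two carbons with an amino group on C6 and a hydroxyl group on C3. O5 is the hydroxyl oxygen and carries H5, while C6 and C3 each carry two hydrogens. The bond between these two carbons is the only carbon-carbon bond in this molecule. The partner is lactamide, `CC(O)[C:10]([NH2:8])=[O:9]`, a primary amide. Its carbonyl carbon C10 bears the oxygen O9, the amide nitrogen N8 and a carbon that holds a hydroxyl group and a methyl group. All four species are drawn neutral. H5 goes from O5 to O9, and C6 goes from C3 to C10, in the same step. C3-O5 rises to a double bond, and C10-O9 drops to a single bond. At the saddle point C3, O5, H5, O9, C10 and C6 form a ring of six atoms, and N8 lies outside it. The products are formaldehyde, `[CH2:3]=[O:5]`, made of C3 and O5, and `CC(O)[C:10]([NH2:8])([OH:9])[CH2:6]N`, in which C10 now bears four singly bonded groups: the new hydroxyl group of O9 and the former H5, the amino group of N8, the aminomethyl group of C6, and the hydroxyethyl group.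

Counted from the separated molecules: electronic energies, gas phase, geometries from B3LYP-D3(BJ)/def2-SVP throughout. The barrier of this step: 77.8 kcal/mol at B3LYP/def2-SVP; 69.0 kcal/mol at B3LYP-D3(BJ)/def2-SVP; the move, -8.8 kcal/mol. Eight of ten of the 119 steps of its class computed alike show a move between -8.1 kcal/mol and -5.0 kcal/mol, with a median of -6.4 kcal/mol: this step lies under the lower end of that span. For a next step computed alike expect the barrier at B3LYP-D3(BJ)/def2-SVP within 1.7 kcal/mol of its barrier at B3LYP/def2-SVP plus the class's median: of the steps counted, eight of ten or more bear that out. If nothing is added, this step's barrier at B3LYP/def2-SVP is 8.8 kcal/mol off the one at B3LYP-D3(BJ)/def2-SVP; the class's median added gives a sum of 71.4 kcal/mol, 2.4 kcal/mol away: outside the allowance. This step is one of the 119 steps counted.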